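`C[C:5]#[C:8]C.CC(C)C[S:9][OH:7]>>CC(C)C[S@:9](/[C:8](C)=[CH:5]/C)=[O:7]`

`C[C:5]#[C:8]C.Fc1c(F)c(F)c([S:9][OH:7])c(F)c1F>>C/[CH:5]=[C:8](\C)[S@:9](c1c(F)c(F)c(F)c(F)c1F)=[O:7]`

Each of the two reactions drawn here, read from left to right, is a syn addition of a sulfenic acid to an alkyne over five centres, giving the vinyl sulfoxide.

Both reactions start from the same alkyne, a four-carbon chain whose triple bond joins C5 and C8, with one methyl group on each of these two atoms. The partner in both is a sulfenic acid: S9 carries a hydroxyl group, made up of O7 and H7, and one carbon group. The five reacting atoms are also common to the two reactions: H7, O7, S9, C8 and C5. In each reaction C5-H7 forms, C8-S9 forms and O7-H7 breaks, in the same step. C5 and C8, joined by a triple bond in the alkyne, are joined by a double bond in the product. The bond between sulfur and oxygen, drawn single in the acid, is drawn double in the product.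

The one group that is changed is the carbon group on S9. In the isobutyl member it is a branched chain of four carbons, attached through its methylene carbon. In the pentafluorophenyl member it is a benzene ring, attached through one ring carbon, with a fluorine on each of the other five ring carbons. This group sits directly on S9, an atom that gains a bond to C8. Each product is a vinyl sulfoxide: S9 bears O7, the changed group and C8, while C5 bears the former H7 and a methyl group. H7 and S9 stand on the same side of the double bond.

Two barriers that lie 1.0 kcal/mol or less apart count as too close to call; the zero of both barriers is the separated molecules; the barriers are given at B3LYP-D3(BJ)/def2-SVP, in the gas phase, all of them; both kinds of energy rest on the geometries computed at B3LYP-D3(BJ)/def2-SVP, and the harmonic frequencies are computed there too; the free energies are for 298.15 K, each molecule taken as an ideal gas at 1 atm; at the saddle point the two molecules move as one: of two molecules' translation and rotation only one molecule's is left, and the free energy counts that loss where the electronic energy does not. In electronic energy one finds a barrier of 11.0 kcal/mol for the isobutyl member and of 12.9 kcal/mol for the pentafluorophenyl member: the isobutyl member has the lower barrier, by 1.9 kcal/mol. The isobutyl member comes to a barrier of 21.8 kcal/mol in free energy, the pentafluorophenyl member to one of 23.2 kcal/mol, a gap of 1.4 kcal/mol with the isobutyl member as the lower. The barriers move by +10.8 kcal/mol for the isobutyl member and by +10.3 kcal/mol for the pentafluorophenyl member between electronic energy and free energy; the gap, the pentafluorophenyl member's barrier less the isobutyl member's, goes from +1.9 kcal/mol to +1.4 kcal/mol: a move of 0.5 kcal/mol. Taking the counted pairs of the class together, 274 pairs of 197 reactions, 10.3 kcal/mol is the median size of a barrier's move and 0.3 kcal/mol that of a gap's; eight of ten gaps move by 0.7 kcal/mol or less; of the 119 pairs whose gap is called in electronic energy, the order in free energy is the same in 101, the reverse in none and too close to call in 18; this pair is among those counted. For a further pair of this class, take the gap in electronic energy as the estimate of the gap in free energy, usually to within 0.7 kcal/mol; a single barrier is another matter: its median move, 10.3 kcal/mol, is at least twice the gap's, 0.3 kcal/mol; these numbers leave aside how near the harmonic treatment comes to the truth. For this pair the gap's move is 0.5 kcal/mol: within the 0.7 kcal/mol that covers eight cases of ten; the isobutyl member has the lower barrier in electronic energy and in free energy alike: the order holds.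

How often such an estimate holds was counted on some computed cases of the class; for further cases it may hold less often.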